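The question is which bonds change in the step `C=C[C:6]#[N+:9][O-:1].O=C/[CH:5]=[CH:8]/Cl>>C=C[C:6]1=[N:9][O:1][C@H:8](Cl)[C@H:5]1C=O`, and how high its barrier is in the calculation.

At the saddle point the reacting atoms form a ring of five atoms: C6, N9 and O1 from `C=C[C:6]#[N+:9][O-:1]`, C5 and C8 from `O=C/[CH:5]=[CH:8]/Cl`. In the transition state the formyl group's C=O is s-trans to the reacting C5-C8 double bond. The nitrile oxide carries a vinyl group on C6, and a triple bond joins C6 to N9. N9 bears a formal positive charge, and O1, attached to N9, bears a formal negative charge. The ends of this three-atom unit are C6 and O1. The other partner has a double bond between C5 and C8. C5 carries the formyl group and C8 carries the chlorine, the two groups standing trans across that double bond, and each of these carbons also has one hydrogen.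

Two ends meet two ends, so two pairings can be drawn. The product as drawn shows which one this step takes: C6-C5 forms, and O1-C8 forms in the same step. C6-N9 drops to a double bond and C5-C8 drops to a single bond. The chlorine-bearing carbon thus ends up attached to oxygen, and the formyl-bearing carbon ends up attached to the carbon with the vinyl group. The product `C=C[C:6]1=[N:9][O:1][C@H:8](Cl)[C@H:5]1C=O` is an isoxazoline, a five-membered ring that runs C6, N9, O1, C8, C5 and bears no formal charges. C5 and C8 are both stereocentres in it as drawn. The vinyl group, the formyl group and the chlorine stay on the atoms that held them in the partners.

How high is this step?

Energies are electronic, at B3LYP-D3(BJ)/def2-SVP; the barrier is counted from the complex of the two partners; each number in a solvent rests on single points at the gas-phase geometries and is set against the gas phase; 0.5 kcal/mol or less counts as about the same.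

The calculation finds for this step a barrier of 15.9 kcal/mol in the gas phase.

The saddle point in question joins C6 to C5 and O1 to C8.

In acetonitrile the conductor-like model lowers the barrier by 0.5 kcal/mol and SMD lowers it by 0.5 kcal/mol: both count as about the same as in the gas phase.

In toluene the conductor-like model lowers the barrier by 0.3 kcal/mol and SMD raises it by 0.3 kcal/mol: both count as about the same as in the gas phase.

Acetonitrile and toluene leave the barrier about where the other does, 0.2 kcal/mol apart, both in the conductor-like model.

By charge is meant the IAO charge.

The labelled atoms are C6, N9 and O1 of the nitrile oxide and C5 and C8 of the alkene unit, the atoms at which C6-C5 and O1-C8 form, C6-N9 drops to a double bond and C5-C8 drops to a single bond.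

At the transition state the labelled atoms bear 0.12 e less charge, signs aside, than at the reactant end of the path.

In every 100 steps computed alike whose labelled atoms bear over 0.10 e less charge, signs aside, at the transition state, acetonitrile in the conductor-like model lowers the barrier in 31, raises it in 31 and leaves it about the same in 38: this step belongs to the 38 with about the same barrier; in SMD acetonitrile leaves this step's barrier about the same.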